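`CO[c:4]1o[cH:7][cH:8][cH:2]1.Fc1cccc([CH:1]=[O:6])c1`

Note to self: one change only. The group on C1, the aldehyde carbon, is 3-fluorophenyl in one member and 2-chlorophenyl in the other, and the partner `CO[c:4]1o[cH:7][cH:8][cH:2]1` stays as it is. Written out, the 3-fluorophenyl member runs `CO[c:4]1o[cH:7][cH:8][cH:2]1.Fc1cccc([CH:1]=[O:6])c1>>CO[C@@:4]12O[C@@H:7]([CH:8]=[CH:2]1)[C@@H:1](c1cccc(F)c1)[O:6]2`, and the 2-chlorophenyl member runs `CO[c:4]1o[cH:7][cH:8][cH:2]1.Clc1ccccc1[CH:1]=[O:6]>>CO[C@:4]12O[C@H:7]([CH:8]=[CH:2]1)[C@H:1](c1ccccc1Cl)[O:6]2`.

Reading the labels: two bonds form, C7-C1 and C4-O6. C1-O6 drops to a single bond, C8-C2 rises to a double bond, and C7-C8 and C2-C4 drop to single bonds. The varied group stands directly on C1, an atom that gains a bond, and C1 is bonded to O6, one end of the other new bond. The halogen sits out on the ring of that group.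

Open questions for later me: how high is the barrier in each member? How far has each new bond come at each transition state? Where does each step end?

Unless something else is named, an energy here is an electronic energy at ωB97M-V/def2-TZVP on geometries from B3LYP-D3(BJ)/def2-SVP in the gas phase and a barrier is counted from the separated molecules. From the 2-chlorophenyl member to the 3-fluorophenyl member the barrier in electronic energy above the separated molecules at ωB97M-V/def2-TZVP//B3LYP-D3(BJ)/def2-SVP in the gas phase goes up by 2.4 kcal/mol, from 12.2 kcal/mol to 14.6 kcal/mol.

Now the transition states, one member at a time. In the 3-fluorophenyl member the reacting atoms form a ring of six atoms, endo; the 2-chlorophenyl member has a ring of six atoms, endo. The charges are IAO charges and the bond orders are of Wiberg's kind, in the IAO basis, at B3LYP-D3(BJ)/def2-SVP.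

C1 carries the group. The bond to ask about next is C7-C1, set against C4-O6. How do those two stand in the 3-fluorophenyl member? C7-C1 is further along than C4-O6 at the transition state of the 3-fluorophenyl member. And with the 2-chlorophenyl group on C1? At the transition state of the 2-chlorophenyl member, C4-O6 is less advanced than C7-C1.

Setting the two saddle points side by side, the two members are about the same in the mean share of their change in bond order that the two forming bonds have made, the charge on C7, the charge on C4, the charge on C1, the charge on O6 and the synchronicity, all at the transition state. As for where on the path each one sits, the transition state is central in both members.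

Where does each step end? Comparing the two sides of each reaction, the reaction energy in electronic energy between the separate, relaxed molecules of the two sides at ωB97M-V/def2-TZVP//B3LYP-D3(BJ)/def2-SVP in the gas phase for the 3-fluorophenyl member, -4.2 kcal/mol, is higher than that for the 2-chlorophenyl member, -6.5 kcal/mol.

One more look at the barriers of the two members, to keep beside the pair quoted above: the barrier in electronic energy above the separated molecules at B3LYP-D3(BJ)/def2-SVP in the gas phase for the 3-fluorophenyl member, 13.5 kcal/mol, is higher than that for the 2-chlorophenyl member, 10.9 kcal/mol.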